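Student: When someone quotes the barrier for this step, which number do they mean?

Tutor: Start from the drawing, `c1cc[n:5]c(C2OCCO2)c1.C[C:1](=[O:9])[O:2][OH:6]>>c1cc[n+:5]([O-:6])c(C2OCCO2)c1.C[C:1]([OH:9])=[O:2]`. The ring nitrogen N5 has a neighbouring ring carbon that carries a five-membered dioxolane ring. In the peracid, O6 bears H6 and is bonded to O2, and O2 is bonded to C1, which also carries the methyl group and the carbonyl oxygen O9. As drawn, from left to right, this step is an oxidation of a pyridine at nitrogen to its N-oxide by a peracid. Reading the two sides against each other, N5-O6 forms and H6-O9 forms, while O6-H6 breaks and O6-O2 breaks. C1-O9 drops to a single bond, and O2-C1 rises to a double bond. In the products, N5 bears a formal plus charge, O6 bears a formal minus charge, and the former H6 is bonded to O9.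

So how high is the saddle point of this step, and does that height depend on the kind of energy? From where is it counted?

We need a convention for any number at all: unless something else is named, an energy here is an electronic energy at ωB97M-V/def2-TZVP on geometries from B3LYP-D3(BJ)/def2-SVP in the gas phase, and a barrier is counted from the separated molecules. On that convention the step has a barrier of 20.3 kcal/mol in electronic energy above the separated molecules at ωB97M-V/def2-TZVP//B3LYP-D3(BJ)/def2-SVP in the gas phase.

Zero-point energy is the vibrational energy that a molecule retains even in its lowest vibrational state. With that term included, the step has a barrier of 20.3 kcal/mol in electronic energy with zero-point energy above the separated molecules at ωB97M-V/def2-TZVP//B3LYP-D3(BJ)/def2-SVP in the gas phase. Enthalpy comes next, with a barrier of 20.1 kcal/mol in enthalpy above the separated molecules at ωB97M-V/def2-TZVP//B3LYP-D3(BJ)/def2-SVP in the gas phase. For free energy the calculation has a barrier of 32.8 kcal/mol in free energy (harmonic, 1 atm) above the separated molecules at ωB97M-V/def2-TZVP//B3LYP-D3(BJ)/def2-SVP in the gas phase. The low modes get their own treatment in a barrier of 33.7 kcal/mol in free energy (low modes after Grimme, 1 atm) above the separated molecules at ωB97M-V/def2-TZVP//B3LYP-D3(BJ)/def2-SVP in the gas phase.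

Now the standard state. The harmonic treatment comes to a barrier of 30.9 kcal/mol in free energy (harmonic, 1 M) above the separated molecules at ωB97M-V/def2-TZVP//B3LYP-D3(BJ)/def2-SVP in the gas phase. The treatment of the low modes comes to a barrier of 31.8 kcal/mol in free energy (low modes after Grimme, 1 M) above the separated molecules at ωB97M-V/def2-TZVP//B3LYP-D3(BJ)/def2-SVP in the gas phase.

All of these start from the separated molecules. The two partners also form a complex, and that minimum at the reactant end of the path is a second place to start. Counted from there, the step has a barrier of 30.8 kcal/mol in electronic energy above the complex of the two partners at ωB97M-V/def2-TZVP//B3LYP-D3(BJ)/def2-SVP in the gas phase. The free-energy count from that complex is a barrier of 31.3 kcal/mol in free energy (harmonic, 1 atm) above the complex of the two partners at ωB97M-V/def2-TZVP//B3LYP-D3(BJ)/def2-SVP in the gas phase.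

And how far apart are the two zeros on the energies taken straight from the geometry optimisation? Counted from the complex of the two partners the barrier in electronic energy at B3LYP-D3(BJ)/def2-SVP in the gas phase is 16.0 kcal/mol higher than counted from the separated molecules. Keep basis-set superposition in mind: with a double-zeta basis, partners that sit close use each other's basis functions, so the complex and the saddle point both come out a few kcal/mol too low relative to the separated molecules.

Where does the step lead? The path shows a reaction energy of -25.8 kcal/mol in electronic energy between the minima at the two ends of the path at B3LYP-D3(BJ)/def2-SVP in the gas phase. The step has a reaction energy of -23.0 kcal/mol in electronic energy between the minima at the two ends of the path at ωB97M-V/def2-TZVP//B3LYP-D3(BJ)/def2-SVP in the gas phase.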